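`C=[C:2]([C-:8]=[NH2+:1])[CH2:9]O`

Notes to self: C9-C8 has to be made and C9-C2 has to be broken in `C=[C:2]([C-:8]=[NH2+:1])[CH2:9]O>>C=[C:2]=[C:8]([NH2:1])[CH2:9]O`.

In this step, as in every member of its class, a carbon-carbon bond forms, a carbon-carbon bond breaks, a carbon-carbon single bond becomes a double bond and a carbon-nitrogen double bond becomes a single bond; the members are steps that start from one molecule, all from a public data set and recomputed here.

The class takes in which changing bonds share an atom and leaves out all else in a structure; in size the members go up to 9 non-hydrogen atoms.

The reactant is an open-chain molecule of six non-hydrogen atoms with two formal charges, minus on C8 and plus on N1, and those two atoms are joined by a double bond. N1 carries two hydrogens. C8 carries none: its only neighbours are N1 and C2. C2 is the branch point, holding a terminal methylene carbon by a double bond and both C8 and C9 by single bonds. C9 is a methylene carbon with a hydroxyl group on it. Beyond the two bonds named at the start, C8-C2 rises to a double bond and C8-N1 drops to a single bond. At the saddle point, C2, C8 and C9 form a ring of three, with N1 outside it. The product is a neutral allene: C2 now has two double bonds, one of them the new one to C8, and no single bond. C8 now bears an amino group and C9.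

B3LYP-D3(BJ)/def2-SVP, gas phase, for energies, geometries and harmonic frequencies alike; in this class one molecule passes through the saddle point, and both barriers count from the minimum at the reactant end of the path.

The zero-point energy is the vibrational energy left at absolute zero; the saddle point's share less the starting point's is added to the electronic barrier.

The electronic barrier of this step, 43.0 kcal/mol, becomes 40.4 kcal/mol with zero-point energy: the correction amounts to -2.6 kcal/mol.

Four in five of 114 counted steps of the class show a correction from -2.2 kcal/mol to -1.3 kcal/mol, median -1.7 kcal/mol; this step's correction lies under that range.

An estimate for a further step of the class: its electronic barrier with 1.7 kcal/mol taken off, give or take 0.5 kcal/mol; at least four counted steps in five bear that out.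

Here: 41.3 kcal/mol with the median correction, 40.4 kcal/mol by the calculation: 0.9 kcal/mol apart, outside the margin.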